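`CC/[CH:3]=[N+:1](/C)[O-:4].CCO[C:5]#[CH:9]>>CCO[C:5]1=[CH:9][C@H:3](CC)[N:1](C)[O:4]1`

`CC/[CH:3]=[N+:1](/C)[O-:4].C1CC1[C:5]#[CH:9]>>CC[C@H:3]1[N:1](C)[O:4][C:5](C2CC2)=[CH:9]1`

Read from left to right, both reactions drawn here are of one class: each is a 1,3-dipolar cycloaddition of a nitrone to an alkyne.

The single change between the two structures is the group on C5: the ethoxy member has an ethoxy group there, bound through its oxygen, and the cyclopropyl member has a cyclopropyl ring, bound through one ring carbon. Everything else is shared. The nitrone has C3, bearing an ethyl group and one hydrogen, double-bonded to N1; N1 also carries a methyl group and a formal positive charge, and it is bonded to O4, which has a formal negative charge. The partner is a terminal alkyne: C5 is triple-bonded to C9, and C9 bears one hydrogen. In both members two bonds form, C3-C9 and O4-C5, and no bond breaks as drawn. C3-N1 drops to a single bond, and C9-C5 drops to a double bond. The changed group sits directly on a reacting atom: C5 is one end of the new O4-C5 bond. Each product is a five-membered ring of O4, N1, C3, C9 and C5, with no formal charges, the ethyl group on C3, the methyl group on N1 and the changed group on C5, now double-bonded to C9.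

The geometries come from B3LYP-D3(BJ)/def2-SVP for both levels; either member's barrier starts from the separated molecules; which barrier is the lower is said only for gaps over 1.0 kcal/mol; the kind of energy and the medium stay the same throughout: electronic energy, in the gas phase.

The ethoxy member comes to a barrier of 6.3 kcal/mol at B3LYP-D3(BJ)/def2-SVP, the cyclopropyl member to one of 9.4 kcal/mol: the two lie 3.1 kcal/mol apart, and the ethoxy member has the lower barrier.

At B3LYP-D3(BJ)/def2-TZVP, the ethoxy member has a barrier of 11.7 kcal/mol and the cyclopropyl member one of 13.9 kcal/mol; the ethoxy member's is the lower by 2.2 kcal/mol.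

The ethoxy member's barrier moves by +5.4 kcal/mol from B3LYP-D3(BJ)/def2-SVP to B3LYP-D3(BJ)/def2-TZVP, the cyclopropyl member's by +4.5 kcal/mol; the cyclopropyl member's barrier less the ethoxy member's makes a gap of +3.1 kcal/mol before the change and of +2.2 kcal/mol after, a move of 0.9 kcal/mol.

Over 334 counted pairs, made of 339 reactions of this class, the sizes of the moves have these medians: 4.8 kcal/mol for a barrier, 0.4 kcal/mol for a gap; for eight of ten gaps the move is 0.9 kcal/mol or less; the order that is called at B3LYP-D3(BJ)/def2-SVP, in 224 pairs, stands at B3LYP-D3(BJ)/def2-TZVP in 201, is turned round in none and is too close to call in 23; this pair is one of those counted.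

As for a further pair of this class, take the gap at B3LYP-D3(BJ)/def2-SVP as the estimate of the gap at B3LYP-D3(BJ)/def2-TZVP, usually to within 0.9 kcal/mol; a single barrier is another matter: its median move, 4.8 kcal/mol, is at least twice the gap's, 0.4 kcal/mol; these numbers are on the change of level alone, not on how true either level is.

Worked on this pair: a move of 0.9 kcal/mol, within the allowance of 0.9 kcal/mol; the order of the two holds, with the ethoxy member the lower at B3LYP-D3(BJ)/def2-SVP as at B3LYP-D3(BJ)/def2-TZVP.

How often such an estimate holds was counted on some computed cases of the class; for further cases it may hold less often.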